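Bonds to make and break in `CC[C:9](=O)[O:6]/[C:3](C)=[CH:8]\[C:7](C)=[N:1]\C>>CC[C:9](=O)[N:1](C)/[C:7](C)=[CH:8]\[C:3](C)=[O:6]`: N1-C9 forms and O6-C9 breaks. The step drawn here, read from left to right, is a 1,5-shift of an acyl group from oxygen to nitrogen.

The reactant is an open-chain enol ester. O6 links the propanoyl carbon C9 to C3, and C9 carries its carbonyl oxygen and an ethyl group. C3 bears a methyl group and is double-bonded to C8, a carbon with one hydrogen. C8 is joined by a single bond to C7, which bears a methyl group and is double-bonded to N1, and N1 carries a methyl group of its own. Along the chain, C7-C8 rises to a double bond, C8-C3 drops to a single bond, N1-C7 drops to a single bond and C3-O6 rises to a double bond. In the product, N1 is an amide nitrogen bearing C9, C7 and its methyl group, and O6 is the carbonyl oxygen of a ketone at C3.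

On geometries from B3LYP-D3(BJ)/def2-SVP throughout: electronic energies in the gas phase, with barriers from the reactant at its lowest located minimum. The barrier of this step: 6.7 kcal/mol at B3LYP/def2-SVP; 5.3 kcal/mol at B3LYP-D3(BJ)/def2-SVP; the move, -1.4 kcal/mol. In its class, 146 steps computed alike, the same change comes to -3.3 kcal/mol in the median and to between -4.8 kcal/mol and -0.8 kcal/mol in eight of ten: this step lies inside that span. For a next step of this class computed alike, add the class's median to its barrier at B3LYP/def2-SVP and allow 2.5 kcal/mol either way for the barrier at B3LYP-D3(BJ)/def2-SVP: of the steps counted, eight of ten or more bear that out. 1.4 kcal/mol is this step's miss with nothing added, 1.9 kcal/mol its miss with the median added (6.7 kcal/mol gives 3.4 kcal/mol, against 5.3 kcal/mol at B3LYP-D3(BJ)/def2-SVP); the second is within the allowance; here the barrier at B3LYP/def2-SVP taken as it is lies nearer than the sum. The 146 steps counted include this step.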